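What bonds have to change in `C[C:3]#[N+:2][S-:9].CO/[CH:7]=[CH:5]/C=O>>CO[C@H:7]1[C:3](C)=[N:2][S:9][C@@H:5]1C=O`, and how far along its path does the saddle point of this step lie?

Start with the bonds. Two have to be made, C3-C7 and S9-C5, and none has to be broken outright. Two others stay in place with a change of order: C3-N2 drops from a triple bond to a double bond, and C7-C5 drops to a single bond. The step drawn here, read from left to right, is a 1,3-dipolar cycloaddition of a nitrile sulfide to an alkene.

Now take the partners one at a time and look at what each reacting atom carries. One partner, `C[C:3]#[N+:2][S-:9]`, is the nitrile sulfide. Read it from the left: a methyl group sits on C3, C3 is joined to N2 by a triple bond, and N2 is joined to S9. The drawing puts a formal positive charge on N2 and a formal negative charge on S9. S9 bears no further group, and N2 has only its two neighbours in the chain.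

The other partner, `CO/[CH:7]=[CH:5]/C=O`, is the alkene, with C7 and C5 as the two ends of its double bond. C7 carries a methoxy group, attached through its oxygen, and one hydrogen. C5 carries an aldehyde group, attached through its carbon, and one hydrogen. The substituents are therefore different at the two ends, and the drawn product tells us which end goes where.

In that product, `CO[C@H:7]1[C:3](C)=[N:2][S:9][C@@H:5]1C=O`, the new bond C3-C7 joins the carbon bearing the methyl group to the carbon bearing the methoxy group. The new bond S9-C5 joins the sulfur to the carbon bearing the aldehyde group. The product contains a ring of five atoms, running through C7, C3, N2, S9 and C5 and closing back on C7. Inside that ring, C3 still bears its methyl group and has a double bond to N2. The formal charges of the nitrile sulfide are gone from the drawing. C7 and C5 each keep their hydrogen and their group, and both are drawn as stereocentres.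

Energies are electronic, at B3LYP-D3(BJ)/def2-SVP in the gas phase, counted from the complex of the two partners; how far a bond has come means the share made of its change in Wiberg bond order between the path's two ends. This step's barrier is 16.5 kcal/mol and its reaction energy -21.2 kcal/mol. At the saddle point C3-C7 measures 2.07 Å (bond order 0.38) and S9-C5 measures 2.73 Å (bond order 0.23). The 410 steps of its class, computed alike, have a median of 27% for how far the two forming bonds have come at the saddle point, and eight of ten lie between 22% and 32%; here it is 32% on the mean: this step lies at the upper edge of that span, within a point of its end. Of these steps the half with a reaction energy of -33.6 kcal/mol or under has its saddle points at a median of 26%, the other half at 29%: in this class the bonds have come less far at the saddle points of the more downhill steps; this step is of the less downhill half. Three classes computed alike, in the order of their median reaction energies, each with that median and with the median of how far the bonds have come at its saddle points: this step's own class, 410 steps: -33.6 kcal/mol, 27%; 97 steps of the kind a transfer of two hydrogens from an amine borane to a carbonyl group: -15.3 kcal/mol, 38%; 34 steps of the kind a Nazarov cyclisation: -2.8 kcal/mol, 45%. Within 5 points of the median of this step's class: there lie eight of ten or more of its steps, and so much a next step of the class has to allow for; less far the more downhill that next step is. With the geometries unchanged, a better level, ωB97M-V/def2-TZVP, gives this step a reaction energy of -32.1 kcal/mol. At ωB97M-V/def2-TZVP the median reaction energy for this step's class would be about -44 kcal/mol in place of -33.6 kcal/mol.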